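`Fc1ccc([C:1]#[N+:7][CH2-:4])cc1.C/[CH:9]=[CH:5]\C(F)(F)F`

Both reactions start from the same molecule, `Fc1ccc([C:1]#[N+:7][CH2-:4])cc1`, a chain of three atoms, C1, N7 and C4, with the fluorophenyl ring on C1 and a methylene end at C4. N7 carries a formal positive charge and C4 a formal negative one. In both reactions this chain meets a carbon-carbon double bond, C9-C5, and in both C9 bears a methyl group. Two bonds form in the same step, C1-C9 and C4-C5, and C9-C5 drops to a single bond. Each product holds a five-membered ring with a carbon-nitrogen double bond. The trifluoromethyl member runs as `Fc1ccc([C:1]#[N+:7][CH2-:4])cc1.C/[CH:9]=[CH:5]\C(F)(F)F>>C[C@@H:9]1[C:1](c2ccc(F)cc2)=[N:7][CH2:4][C@@H:5]1C(F)(F)F`.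

The one difference is the group on C5: the trifluoromethyl group in `C/[CH:9]=[CH:5]\C(F)(F)F`, the cyanomethyl group in `C/[CH:9]=[CH:5]\CC#N`. C5 gains a bond in this step, and the varied group stands directly on that reacting atom. What does the exchange do to the barrier? How do the two new bonds stand at each transition state? What charge sits on the two carbons of the double bond?

Unless the sentence names something else, read every energy as electronic energy at ωB97M-V/def2-TZVP on geometries from B3LYP-D3(BJ)/def2-SVP in the gas phase and every barrier as measured from the separated molecules. In the calculation, from the trifluoromethyl member to the cyanomethyl member the barrier in electronic energy above the separated molecules at ωB97M-V/def2-TZVP//B3LYP-D3(BJ)/def2-SVP in the gas phase goes up by 3.1 kcal/mol, from 2.7 kcal/mol to 5.8 kcal/mol.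

The transition states come next, and charges are IAO charges and bond orders are Wiberg bond orders in the IAO basis, at B3LYP-D3(BJ)/def2-SVP. How far have the new bonds come? The transition state is early in both members, and the two members are about the same in the mean share of their change in bond order that the two forming bonds have made and the charge on C4, all at the transition state. The bond at the varied group, C4-C5, and its counterpart at the methyl-bearing carbon, C1-C9, can then be set against each other within one member. At the transition state of the cyanomethyl member, C1-C9 and C4-C5 are about equally far along. How evenly do the two bonds change in the pair? The synchronicity at the transition state of the cyanomethyl member, 0.95, is larger than that at the transition state of the trifluoromethyl member, 0.89.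

Charge is the remaining contrast, beginning at the carbon that holds the varied group. The charge on C5 at the transition state of the cyanomethyl member, -0.19 e, is more positive than that at the transition state of the trifluoromethyl member, -0.26 e. The other carbon of the former double bond is C9, and the charge on C9 at the transition state of the trifluoromethyl member, -0.10 e, is more positive than that at the transition state of the cyanomethyl member, -0.13 e. C1, the atom that bonds to C9, carries 0.02 e on C1 at the transition state of the trifluoromethyl member in one reaction and 0.04 e on C1 at the transition state of the cyanomethyl member in the other.

At the product end of the step, the reaction energy in electronic energy between the separate, relaxed molecules of the two sides at ωB97M-V/def2-TZVP//B3LYP-D3(BJ)/def2-SVP in the gas phase for the trifluoromethyl member, -79.5 kcal/mol, and that for the cyanomethyl member, -78.6 kcal/mol, are about the same. For the energies that belong to the geometries themselves, the barrier in electronic energy above the separated molecules at B3LYP-D3(BJ)/def2-SVP in the gas phase for the cyanomethyl member, 2.3 kcal/mol, is higher than that for the trifluoromethyl member, -1.2 kcal/mol.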